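The molecule joins a benzene ring, an imidazole ring and a thiophene ring around a single amide. `c1n(C)[c:3]([n:4]c1)[N:1]([CH2:7][c:5]1sccc1)[C:6](COc1ccc(C)cc1)=[O:2]` The benzene ring carries a methyl group opposite its ether oxygen, and that oxygen leads through a methylene group to the carbonyl carbon C6, which holds O2. N1 bears the imidazole ring directly through C3, and it bears the thiophene ring through the methylene carbon C7, bonded to C5. The imidazole ring also has a methyl group on its unlabelled nitrogen. The moving part is the bond C6-N1. No bond forms or breaks: this is a rotation around the bond from carbon to nitrogen in an N-aryl amide. The rest of the skeleton stays connected as drawn throughout the step. OrbMol v2 (a neural network potential) produced geometries and energies.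

A blind forecast came first; it saw the structures, the kind of step and a remark on the starting form, and no number. The forecaster reasoned that rotation about this tertiary amide link had to break the overlap between the nitrogen lone pair and the carbonyl, and that the imidazole ring, competing for that lone pair and forced out of the amide plane by its methyl group, weakened the partial double bond. Crowding around the nitrogen also destabilised the planar ground state, which placed the barrier below that of a simple dialkyl amide, with the aryloxymethyl group on the acyl carbon pushing it up only a little. The forecaster regarded the start as the customary arrangement, with C7 beside O2 and the ring kept away from the oxygen, and judged the end form somewhat higher, its ring and the lone pair of N4 now facing O2, with part of that cost repaid by weak contacts and by relief at the acyl chain. At the saddle point the nitrogen was taken to pyramidalise as the overlap was lost, leaving C6-N1 close to a single bond.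

The calculation follows the rotation from one minimum across the top to the other. Gas-phase electronic energy is meant, counted from the starting minimum. The path crosses a saddle point 17.6 kcal/mol above the start. The path was traced from a single starting conformer. The guess of 14.5 kcal/mol for the barrier turned out 3.1 kcal/mol too low. The profile also gives 16.0 kcal/mol for the reverse step. Counted from the start, the final form is 1.6 kcal/mol higher, and the guess for end minus start, 1.5 kcal/mol, turned out 0.1 kcal/mol too low. OrbMol v2 was built to copy ωB97M-V in def2-TZVPD. The geometry along the path comes next. C6-N1 goes from 1.38 Å in the form it leaves to 1.46 Å in the transition structure and to 1.37 Å in the form it reaches. The guess for the axis at the saddle point, 1.44 Å, came out 0.02 Å too short. The total of the bond angles around N1 reads about 335° at the transition state, against 360° in the form it leaves and 360° in the form it reaches. The side of O2 is held by C7 in the form it leaves and by C3 in the form it reaches. At the transition state C7 and C3 straddle the carbonyl plane and lean toward O2. The torsion O2-C6-N1-C7 reads 67° in the transition structure, against about -5° in the form it leaves and about 180° in the form it reaches, and the torsion angle O2-C6-N1-C3 goes from about -175° through -60° at the transition state to about 0°. The side groups on N1 take part in the motion. In the form it leaves the twist about N1-C3 (zero when flat) is about 85°, at the transition state about 85°, in the form it reaches about 55°. In the form it leaves the dihedral angle C6-N1-C7-C5 is about 115°, at the saddle point 167°, in the form it reaches about 110°, and the group joined through N1-C7 turns as well. Just one of the two paths over the top was calculated.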